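`C[O:9][CH2:3][CH:8](C)[OH:2]`

Note to self, start from the drawing: C3 is a methylene carbon bearing a methoxy group through O9, and its neighbour C8 bears a hydroxyl group through O2, a methyl group and one hydrogen: `C[O:9][CH2:3][CH:8](C)[OH:2]>>C[O:9][CH:8](C)[CH2:3][OH:2]`. In this step, as in every member of its class, two carbon-oxygen bonds form and two carbon-oxygen bonds break; the members are steps that start from one molecule, all from two public data sets and recomputed here. In the steps of one class the same bonds change and the same ones share an atom; the members have at most 9 non-hydrogen atoms.

The reactant `C[O:9][CH2:3][CH:8](C)[OH:2]` is a neutral open chain with an ether oxygen and an alcohol oxygen on neighbouring carbons. O9 links a methyl group to C3, and O2 bears a hydrogen. C8 is the branched carbon of the chain, with C3 and a methyl group as its carbon neighbours. Each oxygen changes carbon in this step. Four bonds are involved: C3-O9 breaks, C8-O2 breaks, C8-O9 forms and C3-O2 forms. At the saddle point the reacting atoms C3, C8, O2 and O9 form a ring of four atoms. New in the product `C[O:9][CH:8](C)[CH2:3][OH:2]`: C8 now bears the methoxy group beside its methyl group and hydrogen, and C3 now bears the hydroxyl group beside its two hydrogens. The alcohol carbon is now the methylene end, and the ether carbon is the branched one.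

On geometries from B3LYP-D3(BJ)/def2-SVP throughout: electronic energies in the gas phase, with barriers from the minimum at the reactant end of the path. At B3LYP-D3(BJ)/def2-SVP this step's barrier is 85.5 kcal/mol, at ωB97M-V/def2-TZVP 87.3 kcal/mol: a move by +1.8 kcal/mol. Among the 127 steps of its class computed alike the median move is +3.4 kcal/mol; between +0.9 kcal/mol and +5.3 kcal/mol lie eight of ten: this step lies inside that span. For a next step of this class computed alike, add the class's median to its barrier at B3LYP-D3(BJ)/def2-SVP and allow 2.5 kcal/mol either way for the barrier at ωB97M-V/def2-TZVP: it held in eight of ten or more of these steps. Left as it stands, this step's 85.5 kcal/mol at B3LYP-D3(BJ)/def2-SVP lies 1.8 kcal/mol from its barrier at ωB97M-V/def2-TZVP; adding the median gives 88.9 kcal/mol and leaves 1.6 kcal/mol: within the allowance. This step belongs to the 127 steps counted.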